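`CO/[CH:8]=[CH:3]\[CH:7]=[CH2:9].O=C/[CH:4]=[CH:1]/Cl`

Let us put the two partners on the board and look only at what is drawn. The four dienes share one skeleton, and on its end carbon C8 we hang a different group each time: `[CH2:9]=[CH:7]/[CH:3]=[CH:8]\OC` carries the methoxy group, `[CH2:9]=[CH:7]/[CH:3]=[CH:8]\C#N` the cyano group, `[CH2:9]=[CH:7]/[CH:3]=[CH:8]\OC(C)=O` the acetoxy group and `[CH2:9]=[CH:7]/[CH:3]=[CH:8]\Cl` a chlorine. We keep the members in that order on the board. C9, the other end of the diene, is a bare methylene, and the inner carbons C3 and C7 carry only hydrogen. The partner is the same every time, `O=C/[CH:4]=[CH:1]/Cl`: C4 bears the aldehyde group and C1 bears a chlorine. The drawings therefore differ at C8 alone, and C8 is itself a reacting atom.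

Let us go slowly through the bonding, with the methoxy reaction written out and labelled: `CO/[CH:8]=[CH:3]\[CH:7]=[CH2:9].O=C/[CH:4]=[CH:1]/Cl>>CO[C@@H:8]1[CH:3]=[CH:7][CH2:9][C@H:1](Cl)[C@H:4]1C=O`. In every member two bonds form, C9-C1 and C8-C4. Going round the ring of six atoms at the transition state, we meet C8, C3, C7, C9, C1 and C4, and then come back to C8. C7-C3 rises to a double bond, while C9-C7, C3-C8 and C1-C4 each drop to a single bond. The product `CO[C@@H:8]1[CH:3]=[CH:7][CH2:9][C@H:1](Cl)[C@H:4]1C=O` shows the pattern for all four: a six-membered ring that carries the varied group on C8, the aldehyde on C4 and the chlorine on C1, three neighbouring carbons in a row.

How do we sort the members as drawn? Two of them, methoxy and acetoxy, tie C8 to an oxygen, and in the acetoxy group that oxygen is also bonded to a carbonyl carbon. The cyano member ties C8 to a carbon that is triple-bonded to nitrogen. The chloro member ties C8 directly to a halogen, the same element that C1 carries.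

What should the group on C8 do to the barrier? The forecaster reasoned that the aldehyde would leave the partner strongly electron-poor and that the diene would have to give it electron density. A group on C8 with lone pairs to push into the diene should raise its filled orbital and lower the barrier, and a group that pulls density out should do the opposite. The forecaster expected that methoxy would give the lowest barrier because its oxygen lone pair would feed straight into the diene. The forecaster reasoned that the acetoxy oxygen would donate less because the neighbouring carbonyl would tie up part of its lone pair. The forecaster judged that chlorine would activate the diene less than either oxygen group because its lone pairs would donate only weakly while it would withdraw by induction. The cyano group should pull density out of the diene and should give the highest barrier of the four.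

Now we need energies, and one convention goes on the board: energies are given in electronic energy at ωB97M-V/def2-TZVP//B3LYP-D3(BJ)/def2-SVP in the gas phase, unless something else is named, and a barrier is counted from the separated molecules.

Over to the four climbs. The blind forecast that the barriers would rise in the order the methoxy member, the acetoxy member, the chloro member and the cyano member does not hold: in rising order of the barrier in electronic energy above the separated molecules at ωB97M-V/def2-TZVP//B3LYP-D3(BJ)/def2-SVP in the gas phase: the methoxy member, 18.1 kcal/mol, and the acetoxy member, 18.9 kcal/mol, about the same; the cyano member, 21.9 kcal/mol; the chloro member, 24.2 kcal/mol. Across the four we note a range of 6.1 kcal/mol between the lowest and the highest value of the barrier in electronic energy above the separated molecules at ωB97M-V/def2-TZVP//B3LYP-D3(BJ)/def2-SVP in the gas phase in the series.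

Let us take the reaction energy next. In rising order of the reaction energy in electronic energy between the separate, relaxed molecules of the two sides at ωB97M-V/def2-TZVP//B3LYP-D3(BJ)/def2-SVP in the gas phase: the acetoxy member, -45.8 kcal/mol, and the chloro member, -45.8 kcal/mol, about the same; the methoxy member, -43.2 kcal/mol; the cyano member, -41.7 kcal/mol. Does the reaction energy go along with the barrier here? Among the four members, in two of the four pairs that differ in both, the lower barrier in electronic energy above the separated molecules at ωB97M-V/def2-TZVP//B3LYP-D3(BJ)/def2-SVP in the gas phase goes with the lower reaction energy between the separate, relaxed molecules of the two sides, in the other two with the higher: the two do not go one way together; in one further pair the barrier differs though the reaction energy does not.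

Now the two new bonds, with a second convention: the bond orders are of Wiberg's kind, in the IAO basis and the charges are IAO charges, at B3LYP-D3(BJ)/def2-SVP. How far has each new bond come at the saddle point? In the methoxy member we find that C9-C1 has covered 53% of the way to its product bond order at the transition state of the methoxy member, while C8-C4 has covered 17% of the way to its product bond order. Turning to the cyano member, C9-C1 has covered 53% of the way to its product bond order at the transition state of the cyano member, and C8-C4 has covered 19% of the way to its product bond order. On the acetoxy side of the board, C9-C1 has covered 49% of the way to its product bond order at the transition state of the acetoxy member, and C8-C4 has covered 24% of the way to its product bond order. For the chloro member we write that C9-C1 has covered 49% of the way to its product bond order at the transition state of the chloro member, while C8-C4 has covered 26% of the way to its product bond order. Along the reaction path, the transition state is early in all four members.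

One charge remains to ask about, the one on the atom that carries the varied group. That atom is C8, the place where the four drawings differ. In rising order of the charge on C8 at the transition state: the cyano member, -0.18 e; the chloro member, -0.13 e; the acetoxy member, 0.08 e; the methoxy member, 0.11 e. Does the charge on C8 go along with the barrier here? Among the four members, in four of the five pairs that differ in both, the lower barrier in electronic energy above the separated molecules at ωB97M-V/def2-TZVP//B3LYP-D3(BJ)/def2-SVP in the gas phase goes with the more positive charge on C8 at the transition state, in the other one with the more negative.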